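Read as drawn, the azide `COC(=O)[N:8]=[N+:5]=[N-:1]` carries a methoxycarbonyl group on N8, its substituted nitrogen; N5 stands in the middle and N1 is the bare terminal nitrogen. The partner `CCC(=O)/[CH:9]=[CH:6]\C` has a double bond between C9 and C6. C9 bears the propanoyl group, C6 bears a methyl group, and each of the two carbons also carries one hydrogen.

Either outer nitrogen of the azide can reach either carbon, and two paths branch here. One is `COC(=O)[N:8]=[N+:5]=[N-:1].CCC(=O)/[CH:9]=[CH:6]\C>>CCC(=O)[C@H:9]1[N:8](C(=O)OC)[N:5]=[N:1][C@H:6]1C`: N8-C9 and N1-C6 form, and the propanoyl-bearing carbon ends up at the substituted nitrogen in `CCC(=O)[C@@H]1[C@H](C)N=NN1C(=O)OC`. The other is `COC(=O)[N:8]=[N+:5]=[N-:1].CCC(=O)/[CH:9]=[CH:6]\C>>CCC(=O)[C@@H:9]1[N:1]=[N:5][N:8](C(=O)OC)[C@@H:6]1C`: N8-C6 and N1-C9 form, and the propanoyl-bearing carbon ends up at the terminal nitrogen in `CCC(=O)[C@@H:9]1[N:1]=[N:5][N:8](C(=O)OC)[C@@H:6]1C`. Each product holds a five-membered ring of C9, C6, N1, N5 and N8, and C9-C6 and N5-N8 each drop to a single bond on both paths. In one ring the nitrogen with the methoxycarbonyl group stands next to the propanoyl-bearing carbon; in the other it stands next to the methyl-bearing carbon.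

The forecaster reasoned from frontier orbitals. It reasoned that the filled azide orbital would meet the empty orbital of the partner. It expected the largest lobe of that empty orbital on C6, because the carbonyl would pull density toward C9. It mistakenly expected the largest lobe of the filled azide orbital on N1, arguing that the ester on N8 would drain density from that end; in an azide that lobe is on the substituted nitrogen, here N8. On that mistaken premise, the best match would join N1 to C6 and N8 to C9. The forecaster thought that the charges would point the same way. The forecaster expected that the path with the propanoyl-bearing carbon at substituted nitrogen would have the lower barrier, and it guessed a size for the gap.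

Unless the sentence names something else, read every energy as electronic energy at ωB97M-V/def2-TZVP on geometries from B3LYP-D3(BJ)/def2-SVP in the gas phase and every barrier as measured from the separated molecules. The blind forecast that the propanoyl-bearing carbon at substituted nitrogen path would have the lower barrier does not hold: the barrier in electronic energy above the separated molecules at ωB97M-V/def2-TZVP//B3LYP-D3(BJ)/def2-SVP in the gas phase on the propanoyl-bearing carbon at terminal nitrogen path, 18.0 kcal/mol, is lower than that on the propanoyl-bearing carbon at substituted nitrogen path, 19.9 kcal/mol. On the size of the separation, the blind forecast of 2.0 kcal/mol for the gap by which the propanoyl-bearing carbon at substituted nitrogen path would lie below the other, both barriers taken in electronic energy above the separated molecules at ωB97M-V/def2-TZVP//B3LYP-D3(BJ)/def2-SVP in the gas phase, came out 3.9 kcal/mol too large.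

What do the two saddle points look like? Both transition states hold the reacting atoms in a ring of five atoms, and in both a carbonyl group is s-cis to the reacting double bond beside it. How far have the new bonds come at each one? Bond orders are Wiberg bond orders in the IAO basis, at B3LYP-D3(BJ)/def2-SVP.

For the pairing of N8 with C9 and N1 with C6, the optimised structure has 2.17 Å for N8-C9 and 2.04 Å for N1-C6 at the transition state of the propanoyl-bearing carbon at substituted nitrogen path. N8-C9 has made 32% of its change in bond order, and N1-C6 has made 42% of its change in bond order.

The pairing of N8 with C6 and N1 with C9 shows 2.11 Å for N8-C6 and 2.22 Å for N1-C9 at the transition state of the propanoyl-bearing carbon at terminal nitrogen path. N8-C6 has made 35% of its change in bond order, and N1-C9 has made 33% of its change in bond order. At the transition state of the propanoyl-bearing carbon at terminal nitrogen path, N8-C6 and N1-C9 are about equally far along.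

Where do the two saddle points stand along their paths? The transition state is early in both paths.

With both geometries in view, the two paths can be set side by side. The propanoyl-bearing carbon at terminal nitrogen path is favoured over the propanoyl-bearing carbon at substituted nitrogen path, of the paths computed. In numbers, the barrier in electronic energy above the separated molecules at ωB97M-V/def2-TZVP//B3LYP-D3(BJ)/def2-SVP in the gas phase of the propanoyl-bearing carbon at terminal nitrogen path lies 1.9 kcal/mol below that of the propanoyl-bearing carbon at substituted nitrogen path.

Past each saddle point lies its product. For the two rings, the reaction energy in electronic energy between the separate, relaxed molecules of the two sides at ωB97M-V/def2-TZVP//B3LYP-D3(BJ)/def2-SVP in the gas phase on the propanoyl-bearing carbon at substituted nitrogen path, -31.5 kcal/mol, is lower than that on the propanoyl-bearing carbon at terminal nitrogen path, -30.1 kcal/mol. For comparison, the barrier in electronic energy above the separated molecules at B3LYP-D3(BJ)/def2-SVP in the gas phase on the propanoyl-bearing carbon at terminal nitrogen path, 11.1 kcal/mol, is lower than that on the propanoyl-bearing carbon at substituted nitrogen path, 12.9 kcal/mol.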